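How close can a forecast made from the bare structures come to the computed barrier and to the transition state of this step?

Let us begin with what the forecaster could see. It had the two structures, the bonds that change, the level of theory, the medium and the question asked. It had no number of the calculation: no energy, no length, no bond order. So let us read the same drawing that it read. The step as drawn is `c1ccc([CH:2]=[N+:3]=[N-:9])cc1.C[C:1]#[C:4]CC#N>>C[C:1]1=[C:4](CC#N)[N:9]=[N:3][C@@H:2]1c1ccccc1`. As drawn, from left to right, this step is a 1,3-dipolar cycloaddition of a diazo compound to an alkyne. Partner A is `[N-:9]=[N+:3]=[CH:2]c1ccccc1`, which bears C2, N3 and N9, and partner B is `C[C:1]#[C:4]CC#N`, which bears C1 and C4.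

Go through the left side slowly. The diazo group runs from C2 through N3 to N9, with a formal positive charge on N3 and a formal negative charge on N9. C2 carries a hydrogen and the phenyl group. In the other molecule C1 carries the methyl group, and C4 carries the cyanomethyl group, whose cyano group stays as it is on both sides of the arrow. Now the right side. Two bonds form, C2-C1 and N9-C4. The product holds a ring of five atoms: C1, C4, N9, N3 and C2. C1-C4 is drawn triple on the left and double on the right, and C2-N3 is drawn double on the left and single on the right.

From this drawing the forecaster began to reason. The forecaster expected C2 to be the nucleophilic end of the dipole. The forecaster reasoned that the phenyl group would spread the charge and make the dipole somewhat less reactive. The forecaster judged the alkyne essentially unactivated because it saw the cyanomethyl group as unconjugated with the triple bond. The forecaster concluded that the barrier should stand above that of an electron-poor partner and put a single figure on it. The forecaster expected C2-C1 to be the more developed of the two new bonds because it thought the terminal nitrogen less polarizable. The forecaster guessed a length for each of these bonds. The forecaster reasoned that both new bonds would still be well above their final lengths while the dipole would already be distorted, so it judged the transition state central.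

Now we leave the forecast and turn to the calculation, one question at a time. What follows is electronic energy at ωB97M-V/def2-TZVP on geometries from B3LYP-D3(BJ)/def2-SVP in the gas phase, with each barrier counted from the complex of the two partners, wherever nothing else is named. On the height of the climb, the barrier in electronic energy above the complex of the two partners in the gas phase, always with the saddle point and the minima on both sides as optimised at B3LYP-D3(BJ)/def2-SVP, comes to 19.9 kcal/mol at B3LYP-D3(BJ)/def2-SVP, 18.3 kcal/mol at B3LYP-D3(BJ)/6-31G(d), 20.6 kcal/mol at B3LYP-D3(BJ)/def2-TZVP, 19.6 kcal/mol at PBE0-D3(BJ)/def2-TZVP and 21.5 kcal/mol at ωB97M-V/def2-TZVP. The blind forecast of 20.0 kcal/mol for the barrier in electronic energy above the complex of the two partners at ωB97M-V/def2-TZVP//B3LYP-D3(BJ)/def2-SVP in the gas phase turned out 1.5 kcal/mol too low, which counts as a hit.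

What lies beyond the saddle point? The whole step comes with a reaction energy of -48.9 kcal/mol at ωB97M-V/def2-TZVP//B3LYP-D3(BJ)/def2-SVP in the gas phase, in electronic energy, between the minima at the two ends of the path.

What does it cost to bring the two molecules into the shape they have at the saddle point? The electronic distortion energy of partner B at B3LYP-D3(BJ)/def2-SVP in the gas phase, 11.1 kcal/mol, is smaller than that of partner A, 17.7 kcal/mol. Set against these stands an electronic interaction energy of -16.3 kcal/mol between the two distorted partners at the transition state at B3LYP-D3(BJ)/def2-SVP in the gas phase.

Next comes the geometry of the two new bonds, taken one at a time. The optimised saddle point has C2-C1 measuring 2.29 Å at the transition state. The forecast of 2.25 Å for C2-C1 turned out 0.04 Å too short, which counts as a hit. At the nitrogen end of the new ring, the same structure has N9-C4 measuring 2.26 Å. The forecast of 2.40 Å for N9-C4 turned out 0.14 Å too long, which counts as a hit. At the far end of the path stand C2-C1 measuring 1.51 Å at the product end of the path and N9-C4 measuring 1.43 Å.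

Lengths are one measure, and bond orders give another. For these, the charges are IAO charges and the bond orders are of Wiberg's kind, in the IAO basis, at B3LYP-D3(BJ)/def2-SVP. The two new bonds show C2-C1 with a bond order of 0.28 at the transition state and N9-C4 with a bond order of 0.26. Among the bonds present in the reactants, the same structure has C2-N3 with a bond order of 1.27, C1-C4 with a bond order of 2.49 and N9-N3 with a bond order of 2.28.

Put these on a scale from reactant to product. C2-C1 has covered 28% of the way to its product bond order. N9-C4 has covered 24% of the way to its product bond order. On average the two forming bonds stand at 26% of their change in bond order, and the calculation adds a synchronicity of 0.92 at the transition state. Along the path the bonds change in one stage.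

That leaves the look of the transition state. The blind forecast that the transition state would be central does not hold: the transition state is early.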